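`CC(=O)O[C@@H]1C[C@@H:5]2[CH:6]=[CH:3][C@H:2]1[N:9]=[N:4]2`

A: The ester group sits on the ring carbon next to C2, through its single-bonded oxygen. A methylene stands next to C5, between that carbon and the ester-bearing carbon. C5 and C2 are the bridgeheads: N4 on C5 and N9 on C2 form the azo bridge, and C6 and C3 form the double bond on the other side.

B: Then show the whole step as drawn.

A: `CC(=O)O[C@@H]1C[C@@H:5]2[CH:6]=[CH:3][C@H:2]1[N:9]=[N:4]2>>CC(=O)O[C@@H]1C[CH:5]=[CH:6][CH:3]=[CH:2]1.[N:4]#[N:9]`

B: What changes in that drawing?

A: C5-N4 and N9-C2 break, and N4 and N9 leave as dinitrogen. C5-C6 rises to a double bond. C2-C3 rises to a double bond. C3-C6 drops to a single bond. The carbon ring keeps its six atoms. The step drawn here, read from left to right, is a retro-Diels-Alder loss of dinitrogen from the bridged adduct of an azine and an alkene or allene.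

B: How high should the climb be, judging from the structures alone?

A: One would expect the two carbon-nitrogen bonds to break in one event. The forecaster reasoned that the cyclic shift of electrons should be thermally allowed. The forecaster reasoned that the departing dinitrogen would be so stable that the barrier should stay below what a saturated azo compound would need. The forecaster thought that opening the bridged framework should lower the barrier further. The forecaster judged that the ester group should change the picture little.

B: And the calculation?

A: What follows is electronic energy at ωB97M-V/def2-TZVP on geometries from B3LYP-D3(BJ)/def2-SVP in the gas phase, with each barrier counted from the reactant at its lowest located minimum, wherever nothing else is named. The calculation finds a 9.4 kcal/mol barrier in electronic energy above the reactant at its lowest located minimum at ωB97M-V/def2-TZVP//B3LYP-D3(BJ)/def2-SVP in the gas phase. The blind forecast of 26.0 kcal/mol for the barrier in electronic energy above the reactant at its lowest located minimum at ωB97M-V/def2-TZVP//B3LYP-D3(BJ)/def2-SVP in the gas phase came out 16.6 kcal/mol too high.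

B: And counted from where the path itself begins?

A: That count gives a 9.4 kcal/mol barrier in electronic energy above the minimum at the reactant end of the path at ωB97M-V/def2-TZVP//B3LYP-D3(BJ)/def2-SVP in the gas phase.

B: Now keep the geometries and change the level.

A: With the saddle point and the minima on both sides kept as optimised at B3LYP-D3(BJ)/def2-SVP, the barrier in electronic energy above the reactant at its lowest located minimum in the gas phase comes to 6.0 kcal/mol at B3LYP-D3(BJ)/def2-SVP, 9.6 kcal/mol at ωB97X-D/6-311+G(d,p), 10.9 kcal/mol at ωB97X-D/def2-SVP and 9.4 kcal/mol at ωB97M-V/def2-TZVP.

B: Set those against the level of the geometries.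

A: From B3LYP-D3(BJ)/def2-SVP to ωB97X-D/6-311+G(d,p)//B3LYP-D3(BJ)/def2-SVP the barrier, counted from the reactant at its lowest located minimum, rises by 3.6 kcal/mol; both barriers are in electronic energy in the gas phase. From B3LYP-D3(BJ)/def2-SVP to ωB97X-D/def2-SVP//B3LYP-D3(BJ)/def2-SVP the barrier, counted from the reactant at its lowest located minimum, rises by 4.9 kcal/mol; both barriers are in electronic energy in the gas phase.

B: What happens once a continuum surrounds the molecule?

A: Going from the gas phase to the SMD (solvation model based on density) continuum model of toluene at B3LYP-D3(BJ)/def2-SVP, in electronic energy, raises the barrier, counted from the reactant at its lowest located minimum, by 1.1 kcal/mol. Going from the gas phase to a conductor-like polarizable continuum model of acetonitrile at B3LYP-D3(BJ)/def2-SVP, in electronic energy, raises the barrier, counted from the reactant at its lowest located minimum, by 1.8 kcal/mol. Going from the gas phase to the SMD (solvation model based on density) continuum model of acetonitrile at B3LYP-D3(BJ)/def2-SVP, in electronic energy, raises the barrier, counted from the reactant at its lowest located minimum, by 2.2 kcal/mol.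

B: Where does the step lead, and what should it release?

A: The forecaster reasoned that the triple bond of dinitrogen and the new conjugated diene should more than repay the two lost carbon-nitrogen single bonds. The forecaster thought that the opened framework should add to that energy.

B: So to the products.

A: The step shows a reaction energy that comes to -38.0 kcal/mol in electronic energy between the minima at the two ends of the path at B3LYP-D3(BJ)/def2-SVP in the gas phase. The path gives a reaction energy that comes to -40.2 kcal/mol in electronic energy between the minima at the two ends of the path at ωB97M-V/def2-TZVP//B3LYP-D3(BJ)/def2-SVP in the gas phase. The products show a reaction energy that comes to -38.9 kcal/mol in electronic energy between the separate, relaxed molecules of the two sides at ωB97M-V/def2-TZVP//B3LYP-D3(BJ)/def2-SVP in the gas phase. The blind forecast of -55.0 kcal/mol for the reaction energy in electronic energy between the separate, relaxed molecules of the two sides at ωB97M-V/def2-TZVP//B3LYP-D3(BJ)/def2-SVP in the gas phase came out 16.1 kcal/mol too low.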